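`CC(=O)Oc1cccc([C:7]#[N+:1][S-:6])c1.CO[CH:4]=[CH2:3]>>CO[C@@H:4]1[C:7](c2cccc(OC(C)=O)c2)=[N:1][S:6][CH2:3]1`

`O=Cc1cccc([C:7]#[N+:1][S-:6])c1.CO[CH:4]=[CH2:3]>>CO[C@H:4]1[C:7](c2cccc(C=O)c2)=[N:1][S:6][CH2:3]1`

One class holds both reactions shown: taken from left to right as drawn, either one is a 1,3-dipolar cycloaddition of a nitrile sulfide to an alkene.

One group separates the two structures: the acetoxy member carries an acetoxy group on its benzene ring, joined through oxygen, and the formyl member carries a formyl group at that same ring position, joined through its carbon. On both sides of each reaction, this group sits meta to the ring carbon that holds C7. That places it further off from the atoms whose bonds change, on neither C7 nor a neighbour of C7.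

Each left-hand side holds two separate molecules. One is the aryl nitrile sulfide, with the chain C7, N1, S6 attached to the ring, a triple bond between C7 and N1, a positive charge on N1 and a negative charge on S6. The other is methyl vinyl ether, with a methoxy group on C4 and a double bond between C4 and C3.

Each right-hand side holds one molecule, with a five-membered ring made of C7, N1, S6, C3 and C4. The methoxy group now stands on this ring at C4, and the aryl ring stands on it at C7. Two bonds form in both members, the same two: C7-C4 and S6-C3. C4-C3 drops to a single bond, and C7-N1, triple on the left, is drawn double on the right, with N1 and S6 uncharged.

Neither the level nor the medium changes: each number is a reaction energy at B3LYP-D3(BJ)/def2-SVP in the gas phase; a difference of 1.0 kcal/mol or less is too close to call; above that, the lower reaction energy is the more negative or less positive one; reactants and products keep the structures optimised at B3LYP-D3(BJ)/def2-SVP, where their harmonic frequencies are computed as well; one definition serves both members: right-hand side less left-hand side, taken between the separate, relaxed molecules of the two sides; the conditions behind a free energy are an ideal gas at 1 atm for each molecule, and 298.15 K; both reactions join two molecules into one; the entropy lost with the free motion of two molecules enters only the free energy, with a plus sign.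

For the reaction energy in electronic energy the calculation returns -40.6 kcal/mol for the acetoxy member and -41.1 kcal/mol for the formyl member; neither is named as the lower, since 0.5 kcal/mol is too close to call.

In free energy, -22.7 kcal/mol is computed as the reaction energy of the acetoxy member, -24.1 kcal/mol as that of the formyl member: the formyl member is lower in reaction energy by 1.4 kcal/mol.

The difference, the formyl member's reaction energy less the acetoxy member's, is what a formal exchange would cost or give: the formyl member's reaction forwards together with the acetoxy member's backwards.

From electronic energy to free energy, +17.9 kcal/mol is the shift of the acetoxy member's reaction energy and +17.0 kcal/mol that of the formyl member's; with its sign, the difference is -0.5 kcal/mol before and -1.4 kcal/mol after the change, 0.9 kcal/mol apart.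

Within the class (1,131 counted pairs from 621 reactions), a reaction energy shifts by 17.4 kcal/mol in the median, a difference by 0.7 kcal/mol (sizes only); eight in ten differences change by 1.4 kcal/mol at most; ranking is possible in electronic energy for 879 pairs: in free energy the ranking comes out the same in 802, opposite in none, too close to call in 77; this pair is one of the pairs counted for the class.

In the case of one more pair from this class, the difference in electronic energy is kept as the estimate in free energy, with 1.4 kcal/mol either way covering eight cases out of ten; the ranking is kept in 802 of 879 ranked pairs; a difference changes by 0.7 kcal/mol in the median, a reaction energy on its own shifts by 17.4 kcal/mol: at least twice as much; whether the harmonic treatment is right in itself, these counts do not say.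

Held against that rule, this pair's difference changes by 0.9 kcal/mol, within the rule's 1.4 kcal/mol; the call is too close in electronic energy; in free energy the lower reaction energy belongs to the formyl member.

How often such an estimate holds was counted on some computed cases of the class; for further cases it may hold less often.

With the geometries unchanged, a better level, ωB97M-V/def2-TZVP, gives electronic reaction energies of -48.6 kcal/mol for the acetoxy member and -49.0 kcal/mol for the formyl member.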